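`O=C[C:6]([CH:2]=[CH2:3])=[CH2:7].C[C:4](c1ccccc1)=[S:1]>>C[C@:4]1(c2ccccc2)[CH2:3][CH:2]=[C:6](C=O)[CH2:7][S:1]1`

`N#C[C:6]([CH:2]=[CH2:3])=[CH2:7].C[C:4](c1ccccc1)=[S:1]>>C[C@@:4]1(c2ccccc2)[CH2:3][CH:2]=[C:6](C#N)[CH2:7][S:1]1`

Each of the two reactions drawn here, read from left to right, is a hetero-Diels-Alder reaction of a diene with a thiocarbonyl compound.

The single change is the group on C6: the formyl member carries a formyl group there, the cyano member a cyano group. The rest of the diene is the same four-carbon chain in both, running C7, C6, C2, C3, with C7 and C3 as its two methylene ends. The partner in both members is the same thioketone, the sulfur analogue of acetophenone: C4 carries a methyl group and a phenyl ring and is double-bonded to S1.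

Two new bonds form, alike in both members: C3-C4 joins one end of the diene to the thioketone carbon, and C7-S1 joins the other end to sulfur. The drawn bonds shift as well: C4-S1 drops to a single bond, C3-C2 drops to a single bond, C6-C7 drops to a single bond, and C2-C6 rises to a double bond.

The changed group sits on an inner carbon of the diene. C6 takes on no new neighbour atom; it stands directly next to C7, which gains the bond to sulfur, and two bonds along from C3.

Each product is a six-membered ring of one sulfur and five carbons, a dihydrothiopyran, running S1, C4, C3, C2, C6, C7. Its ring double bond is C2-C6, the formyl or cyano group stays on C6, and C4 holds the methyl group and the phenyl ring.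

For either member a barrier is the height above the separated molecules; no structure is optimised anew for either level: the geometries are those of B3LYP-D3(BJ)/def2-SVP; which barrier is the lower is said only for gaps over 1.0 kcal/mol; all barriers here are electronic energies in the gas phase.

For the formyl member the barrier at M06-2X/def2-TZVP is 9.4 kcal/mol, for the cyano member it is 11.4 kcal/mol; between the two lies a gap of 2.0 kcal/mol, the formyl member being the lower.

The formyl member's barrier stands at 10.3 kcal/mol and the cyano member's at 12.4 kcal/mol at ωB97M-V/def2-TZVP; the formyl member's is the lower by 2.1 kcal/mol.

The formyl member's barrier moves by +0.9 kcal/mol from M06-2X/def2-TZVP to ωB97M-V/def2-TZVP, the cyano member's by +1.0 kcal/mol; taken as the cyano member's barrier less the formyl member's, the gap is +2.0 kcal/mol at M06-2X/def2-TZVP and +2.1 kcal/mol at ωB97M-V/def2-TZVP, a move of 0.1 kcal/mol.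

Over 31 counted pairs, made of 52 reactions of this class, by size, the median move is 0.7 kcal/mol for a barrier and 0.1 kcal/mol for a gap, and eight gaps of ten move by 0.2 kcal/mol or less; of the 16 pairs whose gap is called at M06-2X/def2-TZVP, the order at ωB97M-V/def2-TZVP is the same in 14, the reverse in none and too close to call in 2; the class's count takes in this pair too.

Should a further pair of this class come up, carry the gap over from M06-2X/def2-TZVP to ωB97M-V/def2-TZVP unchanged and allow 0.2 kcal/mol, which covers eight cases of ten; the barriers themselves move at least twice as far: 0.7 kcal/mol in the median against 0.1 kcal/mol; how true either level is lies outside these numbers.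

For this pair the gap's move is 0.1 kcal/mol: within the 0.2 kcal/mol that covers eight cases of ten; and the order stands: the lower barrier is the formyl member's at M06-2X/def2-TZVP and at ωB97M-V/def2-TZVP.

How often such an estimate holds was counted on some computed cases of the class; for further cases it may hold less often.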